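`O=[N+]([O-])/[CH:3]=[CH:9]/[CH:1]=[CH2:4].CNC(=O)[CH:8]=[CH2:5]`

Look with me at the ring in which everything happens. Six atoms make it up: C4, C1, C9 and C3 from the diene `O=[N+]([O-])/[CH:3]=[CH:9]/[CH:1]=[CH2:4]`, and C8 and C5 from its partner `CNC(=O)[CH:8]=[CH2:5]`. Read the drawn structures. C4-C8 forms and C3-C5 forms, and that closes the ring of the product `CNC(=O)[C@H:8]1[CH2:4][CH:1]=[CH:9][C@@H:3]([N+](=O)[O-])[CH2:5]1`. Inside the diene, C4-C1 drops to a single bond and C9-C3 drops to a single bond, while C1-C9 rises to a double bond. In the partner, C8-C5 drops to a single bond. The nitro group stands on C3 and the amide group on C8. The transition state is endo, with the diene s-cis.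

Now you ask: how high is the barrier? A fair question, but which barrier do you mean, and in which kind of energy? One saddle point can carry several numbers, all correct. We need a convention before any of them: the level is ωB97M-V/def2-TZVP//B3LYP-D3(BJ)/def2-SVP in the gas phase and the energies are given in electronic energy, unless something else is named; a barrier is counted from the separated molecules.

Under that convention the calculation finds a barrier in electronic energy above the separated molecules at ωB97M-V/def2-TZVP//B3LYP-D3(BJ)/def2-SVP in the gas phase that comes to 16.6 kcal/mol. That is the bare starting figure.

What does the zero-point energy do to it? Here going from electronic energy to electronic energy with zero-point energy at B3LYP-D3(BJ)/def2-SVP in the gas phase raises the barrier, counted from the separated molecules, by 1.9 kcal/mol. For this kind you then have a barrier in electronic energy with zero-point energy above the separated molecules at ωB97M-V/def2-TZVP//B3LYP-D3(BJ)/def2-SVP in the gas phase that comes to 18.6 kcal/mol.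

Next comes the enthalpy. The enthalpy of activation is the difference in heat content between the saddle point and the starting molecules, thermal terms included. The computed value is a barrier in enthalpy above the separated molecules at ωB97M-V/def2-TZVP//B3LYP-D3(BJ)/def2-SVP in the gas phase that comes to 17.7 kcal/mol.

And the free energy? This is the step to watch, for going from electronic energy to free energy (harmonic, 1 atm) at B3LYP-D3(BJ)/def2-SVP in the gas phase raises the barrier, counted from the separated molecules, by 15.4 kcal/mol. The saddle point now stands at a barrier in free energy (harmonic, 1 atm) above the separated molecules at ωB97M-V/def2-TZVP//B3LYP-D3(BJ)/def2-SVP in the gas phase that comes to 32.1 kcal/mol.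

Does it matter how the low modes are handled? With the other treatment you get a barrier in free energy (low modes after Grimme, 1 atm) above the separated molecules at ωB97M-V/def2-TZVP//B3LYP-D3(BJ)/def2-SVP in the gas phase that comes to 32.8 kcal/mol.

What remains is the standard state. With harmonic modes the result is a barrier in free energy (harmonic, 1 M) above the separated molecules at ωB97M-V/def2-TZVP//B3LYP-D3(BJ)/def2-SVP in the gas phase that comes to 30.2 kcal/mol. Change both things at once, and the same saddle point carries a barrier in free energy (low modes after Grimme, 1 M) above the separated molecules at ωB97M-V/def2-TZVP//B3LYP-D3(BJ)/def2-SVP in the gas phase that comes to 30.9 kcal/mol.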